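Which bonds have to be made and broken in `C[N:7]1[C:4](=[O:3])[C:6](=[O:2])[CH:8]=[C:10]1c1cccc(Cl)c1>>C/[N:7]=[C:10](\c1cccc(Cl)c1)[CH:8]=[C:6]=[O:2].[C-:4]#[O+:3]`, and what does the step look like on its two sides?

As drawn, from left to right, this step is a loss of carbon monoxide from a pyrrole-2,3-dione to an imidoylketene.

N7-C4 and C4-C6 break, and no bond has to be made between two atoms that stand apart on the left side. The left side holds one molecule, a five-membered ring of one nitrogen and four carbons. In that ring, N7 carries a methyl group and is bonded to C4 and C10. C4 is a carbonyl carbon with O3, and its neighbour C6 is a second carbonyl carbon with O2. C8 carries one hydrogen and is double-bonded to C10, and C10 bears a phenyl ring with a chlorine in the meta position.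

The right side holds two molecules. C4 has N7, C6 and O3 as its partners on the left and O3 alone on the right. This pair is carbon monoxide, drawn with a triple bond, a formal negative charge on C4 and a formal positive charge on O3. The other four ring atoms form an open chain that runs from N7 through C10 and C8 to C6. In that chain N7-C10 rises to a double bond, C8-C10 drops to a single bond, and C6-C8 rises to a double bond. N7 is an imine nitrogen, bonded to its methyl group and to C10. C6 is the central carbon of the ketene unit, double-bonded to C8 and to O2.

The energies are electronic, in the gas phase; both levels are run on one set of geometries, from B3LYP-D3(BJ)/def2-SVP; each reaction energy is taken between the separate, relaxed molecules of the two sides. The reaction energy of this step is 37.9 kcal/mol at B3LYP/def2-SVP, 41.3 kcal/mol at B3LYP-D3(BJ)/def2-SVP, a shift of +3.4 kcal/mol. Within the class, over 226 counted steps, the median shift is +3.9 kcal/mol, with eight of ten between +3.4 kcal/mol and +4.2 kcal/mol; this step, one of those counted, lies at the lower end of that span. As to a further step of the class, the reaction energy at B3LYP-D3(BJ)/def2-SVP is estimated as the one at B3LYP/def2-SVP plus 3.9 kcal/mol, with a margin of 0.5 kcal/mol, that span's farthest reach from its median; the margin tells how well the one level can stand in for the other in this class, not how accurate either is. On this step: 37.9 kcal/mol plus 3.9 kcal/mol gives 41.8 kcal/mol; at B3LYP-D3(BJ)/def2-SVP the calculation gives 41.3 kcal/mol, a gap of 0.5 kcal/mol, inside the margin. On the same geometries the more reliable ωB97M-V/def2-TZVP gives this step a reaction energy of +30.4 kcal/mol.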